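Look first at what sits on the reacting atoms. In `O=[N+]([O-])/[CH:4]=[CH:6]/[CH:2]=[CH2:7]` a chain of four carbons runs C4, C6, C2, C7, and a nitro group stands on C4, while C7 is a plain methylene end. In `O=C1OC(=O)[CH:9]=[CH:3]1` the carbons C9 and C3 share a double bond, and each is joined to a carbonyl carbon of the anhydride ring. What has to happen to reach `O=C1OC(=O)[C@@H:9]2[C@H:4]([N+](=O)[O-])[CH:6]=[CH:2][CH2:7][C@H:3]12`? C7-C3 forms and C4-C9 forms. C7-C2, C6-C4 and C3-C9 each drop to a single bond, and C2-C6 rises to a double bond. At the transition state the reacting atoms make a ring of six, and its shape is endo.

How high would you put the climb with only the drawings before you? The forecaster reasoned that both partners carry groups that pull electron density away. It reasoned that the gap between the frontier orbitals should therefore be wide, so the barrier should exceed that of a plain diene with the same anhydride. For the reaction energy, the forecaster argued that trading two pi bonds for two sigma bonds should release much energy. It thought that the fused rings and the lost conjugation of the nitro group would trim that release.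

Now you need an energy, and with it a convention: what follows is electronic energy at ωB97M-V/def2-TZVP on geometries from B3LYP-D3(BJ)/def2-SVP in the gas phase wherever nothing else is named, with each barrier counted from the separated molecules. For the saddle point the calculation finds a barrier of 15.8 kcal/mol in electronic energy above the separated molecules at ωB97M-V/def2-TZVP//B3LYP-D3(BJ)/def2-SVP in the gas phase. On the climb, the blind forecast of 22.0 kcal/mol for the barrier in electronic energy above the separated molecules at ωB97M-V/def2-TZVP//B3LYP-D3(BJ)/def2-SVP in the gas phase was 6.2 kcal/mol too high. Across the whole step you get a reaction energy of -45.5 kcal/mol in electronic energy between the separate, relaxed molecules of the two sides at ωB97M-V/def2-TZVP//B3LYP-D3(BJ)/def2-SVP in the gas phase. The blind forecast of -32.0 kcal/mol for the reaction energy in electronic energy between the separate, relaxed molecules of the two sides at ωB97M-V/def2-TZVP//B3LYP-D3(BJ)/def2-SVP in the gas phase was 13.5 kcal/mol too high.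

From where else can you count? The two partners form a complex, and from that starting point the same saddle point stands at a barrier of 17.4 kcal/mol in electronic energy above the complex of the two partners at ωB97M-V/def2-TZVP//B3LYP-D3(BJ)/def2-SVP in the gas phase.

What do other levels make of the same geometries? Side by side, keeping the structures of the saddle point and of the minima on both sides as B3LYP-D3(BJ)/def2-SVP gave them, the barrier in electronic energy above the separated molecules in the gas phase is 8.6 kcal/mol at B3LYP-D3(BJ)/def2-SVP, 6.8 kcal/mol at PBE0-D3(BJ)/def2-SVP, 12.8 kcal/mol at ωB97X-D/def2-SVP and 15.8 kcal/mol at ωB97M-V/def2-TZVP. Taken against the geometry's own level, set against B3LYP-D3(BJ)/def2-SVP, PBE0-D3(BJ)/def2-SVP//B3LYP-D3(BJ)/def2-SVP lowers the barrier, counted from the separated molecules, by 1.8 kcal/mol, both in electronic energy in the gas phase. For the other functional in the small basis, set against B3LYP-D3(BJ)/def2-SVP, ωB97X-D/def2-SVP//B3LYP-D3(BJ)/def2-SVP raises the barrier, counted from the separated molecules, by 4.2 kcal/mol, both in electronic energy in the gas phase.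

And a solvent around the molecules? For toluene, going from the gas phase to the SMD (solvation model based on density) continuum model of toluene at B3LYP-D3(BJ)/def2-SVP, in electronic energy, moves the barrier, counted from the separated molecules, by 0.3 kcal/mol, which counts as about the same. For acetonitrile, going from the gas phase to the SMD (solvation model based on density) continuum model of acetonitrile at B3LYP-D3(BJ)/def2-SVP, in electronic energy, lowers the barrier, counted from the separated molecules, by 1.5 kcal/mol.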